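`C/[CH:6]=[CH:7]/[CH:2]=[CH2:1].N#CCOC(=O)[CH:8]=[CH2:3]>>C[C@H:6]1[CH:7]=[CH:2][CH2:1][C@@H:8](C(=O)OCC#N)[CH2:3]1`

`O=[N+]([O-])/[CH:6]=[CH:7]/[CH:2]=[CH2:1].N#CCOC(=O)[CH:8]=[CH2:3]>>N#CCOC(=O)[C@H:8]1[CH2:1][CH:2]=[CH:7][C@@H:6]([N+](=O)[O-])[CH2:3]1`

The pair shown is made of two reactions of a single class: from left to right as drawn, a Diels-Alder reaction each time.

The methyl member and the nitro member alike have on the left-hand side the same alkene, with its double bond between C8 and C3 and, on C8, an ester group whose alcohol part ends in a cyano group. Beside it, in each member, stands a diene: the chain C1, C2, C7, C6, with double bonds at C1-C2 and C7-C6. The right-hand side of each member is one molecule, built on a ring of six carbons, in the sequence C1, C2, C7, C6, C3, C8. Two bonds form, and these close the ring: C1-C8 joins one end of the diene to the ester-bearing carbon, and C6-C3 joins the other end to the methylene end of the alkene. The double bonds of the left-hand side are gone: C1-C2, C7-C6 and C8-C3 each drop to a single bond. C2-C7, single on the left-hand side, rises to a double bond. No two atoms bonded on the left-hand side are left unbonded on the right-hand side. The one group that is changed stands on C6: a methyl group in the methyl member, a nitro group, attached through its nitrogen, in the nitro member. On the left-hand side it sits on an end atom of the diene; on the right-hand side it sits on the same atom, now the ring carbon that carries the new bond C6-C3. In each member, on each side, the group is therefore directly on an atom whose bonds change.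

Only the kind of energy changes; level and medium stay B3LYP-D3(BJ)/def2-SVP and the gas phase; one definition serves both members: right-hand side less left-hand side, taken between the separate, relaxed molecules of the two sides; the same structures, optimised at B3LYP-D3(BJ)/def2-SVP, are used for both kinds of energy, and the harmonic frequencies come from that level; reaction energies are ranked with their signs, the more negative being the lower, and not ranked at 1.0 kcal/mol or less apart; the conditions behind a free energy are an ideal gas at 1 atm for each molecule, and 298.15 K; a product that is one molecule has less free motion than the two reactants had, and only the free energy counts that loss of entropy.

In electronic energy the methyl member shows a reaction energy of -44.2 kcal/mol, the nitro member one of -46.6 kcal/mol; the two differ by 2.4 kcal/mol, with the nitro member the lower.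

In free energy, -25.2 kcal/mol is computed as the reaction energy of the methyl member, -26.6 kcal/mol as that of the nitro member: a difference of 1.4 kcal/mol, and the nitro member lies lower.

The difference, the nitro member's reaction energy less the methyl member's, is what a formal exchange would cost or give: the nitro member's reaction forwards together with the methyl member's backwards.

Between electronic energy and free energy the shifts in reaction energy are +19.0 kcal/mol for the methyl member, +20.0 kcal/mol for the nitro member; the difference was -2.4 kcal/mol and becomes -1.4 kcal/mol: a change of 1.0 kcal/mol.

The count for this class covers 3,577 pairs built from 3,821 reactions: 0.4 kcal/mol is the median size of a difference's change, 18.9 kcal/mol that of a reaction energy's shift; in eight pairs out of ten the change is 0.8 kcal/mol or less; of 2,301 pairs with a lower member in electronic energy, that member is still the lower in free energy in 2,071, the other one in none, and the call is too close in 230; this pair is part of that count.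

For one more pair from the class, take the difference as it stands in electronic energy and use that value in free energy: eight pairs out of ten stay within 0.8 kcal/mol; of the 2,301 ranked pairs the ranking survives in 2,071; one reaction energy alone shifts by 18.9 kcal/mol in the median, at least double the 0.4 kcal/mol of a difference; the counts compare one setting with the other and give no verdict on the harmonic treatment.

This pair: a change of 1.0 kcal/mol in the difference, outside the 0.8 kcal/mol that covers eight pairs in ten; the nitro member stays the lower member, in electronic energy and in free energy.

How often such an estimate holds was counted on some computed cases of the class; for further cases it may hold less often.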